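Begin with what the drawings settle. The methyl member, `C[C:7](C)([CH3:5])[NH:9][C:3](C)(C)[CH:2]=O`, has two methyl groups, the formyl carbon C2 and N9 on C3. The hydrogen member, `C[CH:3]([CH:2]=O)[NH:9][C:7](C)(C)[CH3:5]`, has one of those methyl groups replaced by a hydrogen. Both carry a tert-butyl group on N9, with C7 as its central carbon and C5 as one of its methyl carbons. Both reactions change the same bonds: C3-H5 and N9-C2 form, C5-H5, C7-N9 and C3-C2 break, and C7-C5 rises to a double bond. The methyl member falls apart into `C[CH:3](C)[NH:9][CH:2]=O` and `C=C(C)C`; the hydrogen member gives `C[CH2:3][NH:9][CH:2]=O` and the same alkene. The varied group sits directly on C3, where one bond forms and another breaks.

What has to be known is what a methyl group on that atom does to the barrier, and in which direction. The forecaster reasoned that the nitrogen lone pair would attack C2 and displace C3. It reasoned that C3 would then take on carbanion-like character. The forecaster thought that an alkyl group would destabilise such a carbon. It expected the extra methyl to add cost at a carbon partly bonded to both C2 and H5. The fully substituted reactant should give back part of that cost as it fragments. The forecaster concluded that the hydrogen member should have the lower barrier, and it guessed a figure for the gap.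

Unless something else is named, an energy here is an electronic energy at ωB97M-V/def2-TZVP on geometries from B3LYP-D3(BJ)/def2-SVP in the gas phase, and a barrier is counted from the minimum at the reactant end of the path. On the direction: the blind forecast that the hydrogen member would have the lower barrier holds: the barrier in electronic energy above the minimum at the reactant end of the path at ωB97M-V/def2-TZVP//B3LYP-D3(BJ)/def2-SVP in the gas phase for the hydrogen member, 70.1 kcal/mol, is lower than that for the methyl member, 73.6 kcal/mol. The blind forecast of 2.0 kcal/mol for the gap by which the hydrogen member would lie below the other, both barriers taken in electronic energy above the minimum at the reactant end of the path at ωB97M-V/def2-TZVP//B3LYP-D3(BJ)/def2-SVP in the gas phase, came out 1.5 kcal/mol too small, which counts as a hit.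

What, then, does the group do to the barrier itself? In the calculation, the barrier in electronic energy above the minimum at the reactant end of the path at ωB97M-V/def2-TZVP//B3LYP-D3(BJ)/def2-SVP in the gas phase of the methyl member lies 3.5 kcal/mol above that of the hydrogen member.

That is one number, and a sceptic next asks what differs in the structures at the saddle point. By bond order is meant the Wiberg bond order in the IAO basis, by charge the IAO charge, at B3LYP-D3(BJ)/def2-SVP. The transition state is central in both members.

The varied group stands on C3. How long is C3-H5 in each member? C3-H5 at the transition state of the hydrogen member, 1.92 Å, is shorter than that bond at the transition state of the methyl member, 1.99 Å. And what charge sits on that atom? The charge on C3 at the transition state of the hydrogen member, -0.29 e, is more negative than that at the transition state of the methyl member, -0.13 e.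

N9 is the neighbour of C3, and C7-N9 breaks there. How long is that bond? C7-N9 at the transition state of the methyl member, 1.83 Å, is shorter than that bond at the transition state of the hydrogen member, 1.88 Å.

That leaves the remaining bonds and the charges on the other reacting atoms. The two members are about the same in the N9-C2 distance, the C5-H5 distance, the C3-C2 distance, the charge on H5, the charge on C5, the charge on C7, the charge on N9 and the charge on C2, all at the transition state.

Inside each member, how evenly do the bonds change? At the transition state of the methyl member, C7-N9 is less advanced than C3-C2, and at the transition state of the methyl member, C7-N9 is further along than C3-H5. C5-H5 and C3-H5 are about equally far along at the transition state of the methyl member. At the transition state of the hydrogen member, C7-N9 is less advanced than C3-C2, and at the transition state of the hydrogen member, C3-H5 is less advanced than C7-N9.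

Where does the step end? The reaction energy in electronic energy between the minima at the two ends of the path at ωB97M-V/def2-TZVP//B3LYP-D3(BJ)/def2-SVP in the gas phase for the hydrogen member, -2.8 kcal/mol, and that for the methyl member, -2.2 kcal/mol, are about the same.

Does the C3-H5 distance at the transition state go along with the barrier here?

In this pair the lower barrier in electronic energy above the minimum at the reactant end of the path at ωB97M-V/def2-TZVP//B3LYP-D3(BJ)/def2-SVP in the gas phase goes with the shorter C3-H5 distance at the transition state.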